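Question: in the step `O=[C:2]=[CH:8]/[CH:7]=[C:9](/c1ncco1)[CH:3]=[CH2:4]>>O=[C:2]1[CH2:4][CH:3]=[C:9](c2ncco2)[CH:7]=[CH:8]1`, which bonds change, how far has each come at the transition state, how high is the barrier and where does the step end?

Answer: the reacting chain runs through C2, C8, C7, C9, C3 and C4. C2 is the ketene carbon and carries the oxygen. C4 is a methylene end. The oxazole ring stands on C9, between C7 and C3, and C8, C7 and C3 each carry one hydrogen.

As drawn, from left to right, this step is a six-electron ring closure of a dienylketene to a cyclohexa-2,4-dienone.

The two ends of the chain, C2 and C4, join: C2-C4 forms, and no bond breaks. The product holds a six-membered carbon ring with the oxazole ring as its substituent. Along the chain, C8-C7 and C9-C3 each rise to a double bond, while C2-C8, C7-C9 and C3-C4 each drop to a single bond.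

For the bonds and atoms that follow, the charges are IAO charges and the bond orders are of Wiberg's kind, in the IAO basis, at B3LYP-D3(BJ)/def2-SVP. What do the two ends carry as they approach each other? The calculation has 0.45 e on C2 at the reactant end of the path and 0.40 e on C2 at the transition state. The methylene end has -0.29 e on C4 at the reactant end of the path and -0.32 e on C4 at the transition state.

How far has the new bond come at the saddle point? The optimised structure has C2-C4 at 2.20 Å, set against C2-C4 at 1.53 Å at the product end of the path. Its bond order gives C2-C4 with a bond order of 0.28 at the transition state, and C2-C4 stands at 27% of its change in bond order. The transition state is early.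

And the rest of the chain? The two bonds headed for double order appear as C8-C7 with a bond order of 1.32 at the transition state and C9-C3 with a bond order of 1.20. The three headed for single order appear as C2-C8 with a bond order of 1.43, C7-C9 with a bond order of 1.46 and C3-C4 with a bond order of 1.62.

Is there any intermediate stop on the way? The path has a single stage.

How high is the climb, and where does it lead? Barriers are counted from the minimum at the reactant end of the path; unless something else is named they are given in electronic energy, in the gas phase, at ωB97M-V/def2-TZVP//B3LYP-D3(BJ)/def2-SVP. The calculation finds a 9.8 kcal/mol barrier in electronic energy above the minimum at the reactant end of the path at ωB97M-V/def2-TZVP//B3LYP-D3(BJ)/def2-SVP in the gas phase. The step ends with a reaction energy of -28.4 kcal/mol in electronic energy between the minima at the two ends of the path at ωB97M-V/def2-TZVP//B3LYP-D3(BJ)/def2-SVP in the gas phase.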